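The forecaster thought at once of an oxygen handed from one nitrogen to another. I keep that thought and read the structures myself. The reactants are `CC[N+:4](C)(C)[O-:7]` and `C[NH:9]C`. The products are `CC[N:4](C)C` and `C[N:9](C)[OH:7]`. As drawn, O7 carries a formal negative charge and N4 a formal positive one. In the reactants O7 is bonded to N4, and H9 is bonded to N9. In the products O7 is bonded to N9 and to the former H9. I commit to the list of changes. N4-O7 breaks. N9-H9 breaks. N9-O7 forms. O7-H9 forms. Four bonds change, two of each kind.

Now the forecast, retold briefly. The forecaster reasoned that O7 is rich in electrons and that N9 is a lone-pair centre. It reasoned that the approach of N9 to O7 would therefore be repulsive. The forecaster judged the departing amine a middling leaving group, and it thought that the alkyl groups on N4 would do nothing for a developing charge. A high barrier was expected from all this.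

On the geometry, the forecaster pictured N9, H9 and O7 in a three-membered arrangement. It expected the exchange of O7 between the two nitrogens to be the main motion, with N9-O7 partly formed. The forecaster reasoned that O7 would take H9 only once N9 carries positive charge. It therefore expected H9 to sit mainly on N9, with N9-H9 only slightly stretched. The forecaster thought that one exchange would be partly done and the hydrogen hardly moved. It judged from this that the transition state should be central.

I turn to the calculation.

The saddle point and the energies are the RGD1 data set's: electronic energies at B3LYP-D3/TZVP in the gas phase, each side as the set optimised it, each molecule on its own. The set assigned the saddle point to this reaction with a trained classifier and reports no path followed from it at a DFT level. Bond orders (Wiberg, IAO basis) and IAO charges are ours, at B3LYP-D3(BJ)/def2-SVP on the set's geometries.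

I take the heavy atoms as my opening question. How far is O7 from each nitrogen? The optimised saddle point has N9-O7 measuring 2.00 Å at the transition state. On this distance, the forecast of 1.95 Å for N9-O7 was 0.05 Å too short, which counts as a hit. I set the breaking bond beside it: N9-O7 at the transition state, 2.00 Å, and N4-O7, 1.99 Å, are about the same.

Next the hydrogen. Where does H9 sit? The saddle point shows N9-H9 measuring 1.27 Å at the transition state. The forecast of 1.05 Å for N9-H9 was 0.22 Å too short. On the oxygen side I find O7-H9 measuring 1.10 Å.

Lengths are one measure. Bond orders are the other, and I go through them in pairs. For the two forming bonds, the bond order of O7-H9 at the transition state, 0.52, and that of N9-O7, 0.56, are about the same. For the two breaking bonds, the bond order of N4-O7 at the transition state, 0.33, and that of N9-H9, 0.37, are about the same.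

Now the energies. How high is the climb? The calculation gives a barrier of 34.8 kcal/mol above the separate reactants. Against that number, the blind forecast of 52.0 kcal/mol for the barrier was 17.2 kcal/mol too high. The two sides differ by a -13.9 kcal/mol reaction energy. The way back has a reverse barrier of 48.7 kcal/mol above the separate products.

What remains is the position of the saddle point between the two sides. I go by the shares of change in bond order. For the heavy-atom pair: N4-O7 has made 69% of its change in bond order at the transition state, and N9-O7 has made 59% of its change in bond order. For the hydrogen pair: N9-H9 has made 60% of its change in bond order, and O7-H9 has made 60% of its change in bond order. On average the four forming and breaking bonds stand at 62% of their change in bond order. As to the look of the transition state, the blind forecast that the transition state would be central does not hold: this is a late transition state. A second calculation, at the more reliable ωB97M-V/def2-TZVP//B3LYP-D3(BJ)/def2-SVP and with each molecule at its lowest located minimum, gives this step a forward barrier of 47.0 kcal/mol.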